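`CC(C)(C)OC(=O)[CH:8]=[N+:4]=[N-:9].N#C[C:7]#[C:2]C#N`

The bonds of this step change within a ring of five atoms, C8, N4, N9, C2 and C7, and the reaction as drawn is `CC(C)(C)OC(=O)[CH:8]=[N+:4]=[N-:9].N#C[C:7]#[C:2]C#N>>CC(C)(C)OC(=O)[C@H:8]1[N:4]=[N:9][C:2](C#N)=[C:7]1C#N`. As drawn, from left to right, this step is a 1,3-dipolar cycloaddition of a diazo compound to an alkyne. C8 carries a hydrogen and the ester group, while C7 and C2 each carry a cyano group. Two bonds form, C8-C7 and N9-C2. C8-N4 drops to a single bond, and C7-C2 drops to a double bond.

All of this passes through one saddle point, yet its height can be quoted as several numbers. How high does it stand in bare electronic energy? Which way does the height move as each thermal term enters? And what do the treatment of the low modes and the choice of standard state do to the free energy?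

The first number needs a convention: energies are given in electronic energy at ωB97M-V/def2-TZVP//B3LYP-D3(BJ)/def2-SVP in the gas phase, unless something else is named, and a barrier is counted from the separated molecules. On that footing, the climb to the saddle point comes out as an 11.7 kcal/mol barrier in electronic energy above the separated molecules at ωB97M-V/def2-TZVP//B3LYP-D3(BJ)/def2-SVP in the gas phase.

The first term to enter is the zero-point energy. Zero-point energy is the vibrational energy that a molecule keeps even in its vibrational ground state. With this term included, the calculation places the saddle point at a 12.4 kcal/mol barrier in electronic energy with zero-point energy above the separated molecules at ωB97M-V/def2-TZVP//B3LYP-D3(BJ)/def2-SVP in the gas phase. On the geometry level, going from electronic energy to electronic energy with zero-point energy at B3LYP-D3(BJ)/def2-SVP in the gas phase moves the barrier, counted from the separated molecules, by 0.7 kcal/mol, which counts as about the same.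

Enthalpy is the next kind of energy to consider. The same saddle point now stands at an 11.9 kcal/mol barrier in enthalpy above the separated molecules at ωB97M-V/def2-TZVP//B3LYP-D3(BJ)/def2-SVP in the gas phase. The matching shift is stated on the geometry level: going from electronic energy to enthalpy at B3LYP-D3(BJ)/def2-SVP in the gas phase moves the barrier, counted from the separated molecules, by 0.2 kcal/mol, which counts as about the same.

What happens on the step to free energy? The harmonic treatment yields a 23.5 kcal/mol barrier in free energy (harmonic, 1 atm) above the separated molecules at ωB97M-V/def2-TZVP//B3LYP-D3(BJ)/def2-SVP in the gas phase. Seen as a shift, going from electronic energy to free energy (harmonic, 1 atm) at B3LYP-D3(BJ)/def2-SVP in the gas phase raises the barrier, counted from the separated molecules, by 11.8 kcal/mol.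

The low modes offer a second treatment of the same vibrations. With that treatment, the saddle point stands at a 24.3 kcal/mol barrier in free energy (low modes after Grimme, 1 atm) above the separated molecules at ωB97M-V/def2-TZVP//B3LYP-D3(BJ)/def2-SVP in the gas phase.

The standard state is the remaining choice, and it applies to both treatments. Its change turns the harmonic value into a 21.6 kcal/mol barrier in free energy (harmonic, 1 M) above the separated molecules at ωB97M-V/def2-TZVP//B3LYP-D3(BJ)/def2-SVP in the gas phase. For the other treatment, the same change brings a 22.4 kcal/mol barrier in free energy (low modes after Grimme, 1 M) above the separated molecules at ωB97M-V/def2-TZVP//B3LYP-D3(BJ)/def2-SVP in the gas phase.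

Where does the step lead once the ring has closed? The drawn product `CC(C)(C)OC(=O)[C@H:8]1[N:4]=[N:9][C:2](C#N)=[C:7]1C#N` has a five-membered ring, with the ester group on C8 and a cyano group on each of C2 and C7. The geometry level gives a reaction energy in electronic energy between the minima at the two ends of the path at B3LYP-D3(BJ)/def2-SVP in the gas phase that comes to -34.3 kcal/mol. The calculation also yields a reaction energy in electronic energy between the minima at the two ends of the path at ωB97M-V/def2-TZVP//B3LYP-D3(BJ)/def2-SVP in the gas phase that comes to -42.4 kcal/mol.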